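Look at the reaction as drawn, and start with what sits on the atoms that take part: `c1coc([C:9]([O:3][CH2:5][C:1]#[CH:6])=[CH2:4])n1>>c1coc([C:9](=[O:3])[CH2:4][CH:6]=[C:1]=[CH2:5])n1`. Which groups do you see? On C9 stands the oxazole ring, joined through its carbon between the ring oxygen and the ring nitrogen. C9 also carries O3 and, by a double bond, the methylene end C4 with its two hydrogens. O3 holds the methylene group C5, and C5 is joined to C1, the inner carbon of a terminal alkyne. C6, the outer alkyne carbon, bears one hydrogen, and C1 bears none. The oxazole ring has five atoms, and none of its bonds changes in this step.

The step drawn here, read from left to right, is a propargyl Claisen-type [3,3]-sigmatropic rearrangement to an allene.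

What is the reactant, then? It is an enol ether: O3 links the alkene carbon C9 to the propargyl carbon C5. And the product? It is a ketone with an allene on its chain. Its carbonyl carbon C9 carries the oxazole ring on one side and the methylene group C4 on the other. Which bonds form and which break? One bond forms, C4-C6, between the methylene end of the alkene and the terminal carbon of the alkyne. One bond breaks, O3-C5, the link between the oxygen and the propargyl methylene. What becomes of the bonds between them? C9-O3 rises to a double bond, and C4-C9 drops to a single bond. C5-C1 rises to a double bond, and C1-C6 drops from a triple to a double bond. Now read the product from the other end. C5 is a terminal methylene, C1 is the middle carbon of the allene, and C6 bears one hydrogen and is joined to C4. C4 keeps its two hydrogens and has single bonds to C9 and C6. At the saddle point, C4, C9, O3, C5, C1 and C6 form a ring of six atoms. How far have C4-C6 and O3-C5 come at that point?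

Energies are electronic, at B3LYP-D3(BJ)/def2-SVP in the gas phase, counted from the minimum at the reactant end of the path; how far a bond has come means the share made of its change in Wiberg bond order between the path's two ends. The step has a barrier of 21.6 kcal/mol and a reaction energy of -27.7 kcal/mol. The saddle point has C4-C6 at 2.07 Å (bond order 0.41) and O3-C5 at 1.66 Å (bond order 0.64). At the saddle point the two forming and breaking bonds have come 36% of their way on the mean; its class, 150 steps computed alike, has a median of 39%, with eight of ten from 32% to 40%: this step lies inside that span. Cut in two at their median reaction energy, -23.1 kcal/mol, these steps part so: the more downhill half has its saddle points at a median of 37%, the other half at 40%: in this class the bonds have come less far at the saddle points of the more downhill steps; this step is of the more downhill half. Beside two other classes computed alike, from the most downhill on, each with its median reaction energy and the median of how far the bonds have come at its saddle points: a reduction of a carbonyl group by a borane (hydride from boron to carbon), 144 steps: -41.0 kcal/mol, 31%; this step's class, 150 steps: -23.1 kcal/mol, 39%; a 1,5-shift of a silyl group between the two oxygens of a silyl enol ether of a 1,3-dicarbonyl compound, 31 steps: +0.7 kcal/mol, 50%. In this step's class the bonds have come within 7 points of the class's median in eight of ten or more of the steps: so much to allow for on a next step of the class; less far the more downhill that next step is.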